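`[H]/N=[C:1](\[NH2:7])[CH:6](C)[C:2](C)=O`

Take the ring of four atoms at the saddle point, the ring in which the bonds change: C1, C6, C2 and N7. The reaction as drawn is `[H]/N=[C:1](\[NH2:7])[CH:6](C)[C:2](C)=O>>C[CH:6]=[C:1]=N.C[C:2](=O)[NH2:7]`. A class here gathers steps in which the same bonds change; in this step a carbon-nitrogen bond forms, a carbon-carbon bond breaks, a carbon-nitrogen bond breaks and a carbon-carbon single bond becomes a double bond; its fellow members are steps that start from one molecule, from two public data sets, recomputed here. Membership goes by the changing bonds and by which of them share an atom, not by what else the molecule bears; the largest member has 10 non-hydrogen atoms.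

What is the reactant? You are looking at one open-chain molecule, a ketone and an amidine in one. C1 is the amidine carbon: it has a double bond to an imine nitrogen, which bears one hydrogen, and a single bond to the amino nitrogen N7. C6 stands between C1 and C2 and bears a methyl group and one hydrogen. C2 is the ketone carbon, with its oxygen and a methyl group.

Which bonds change? The new bond C2-N7 forms, C1-N7 breaks, and C6-C2 breaks. C6-C1 rises to a double bond.

What do you get? Two molecules. One is a ketenimine, in which the new double bond C6-C1 stands beside the double bond from C1 to the imine nitrogen. The other is acetamide, whose C2 now bears N7 along with its oxygen and methyl group.

B3LYP-D3(BJ)/def2-SVP, gas phase, for energies, geometries and harmonic frequencies alike; in this class one molecule passes through the saddle point, and both barriers count from the minimum at the reactant end of the path. No vibration is ever at rest; what all of them keep at absolute zero is the zero-point energy, and its change enters the barrier. The electronic barrier of this step, 66.0 kcal/mol, becomes 64.0 kcal/mol with zero-point energy: the correction amounts to -2.0 kcal/mol. Four in five of 387 counted steps of the class show a correction from -3.4 kcal/mol to -1.6 kcal/mol, median -2.6 kcal/mol; this step's correction lies inside that range. For a further step of the class: its electronic barrier less 2.6 kcal/mol, margin 1.0 kcal/mol: enough in at least four of five counted steps. Applied here the rule yields 63.4 kcal/mol, the calculation 64.0 kcal/mol; that leaves 0.6 kcal/mol, which is inside the margin.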